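One molecule, `C=C/[CH:2]=[N+:7](/C)[O-:3]`, is a nitrone. A vinyl group sits on C2, which is double-bonded to N7. A methyl group sits on N7, which carries the formal positive charge, and O3 carries the formal negative charge and no substituent. The other molecule, `COC[C:5]#[CH:1]`, is a terminal alkyne. C1 bears a hydrogen, and C5 bears the methoxymethyl group, an ether arm attached through a saturated carbon.

Which atoms can pair up? C2 and O3 are the two ends of the nitrone, C1 and C5 are the two ends of the triple bond, and there are two ways to join them. In one path, `C=C/[CH:2]=[N+:7](/C)[O-:3].COC[C:5]#[CH:1]>>C=C[C@H:2]1[N:7](C)[O:3][C:5](COC)=[CH:1]1`, C2-C1 forms and O3-C5 forms, placing the substituted carbon on oxygen and giving `C=C[C@@H]1C=C(COC)ON1C`. In the other path, `C=C/[CH:2]=[N+:7](/C)[O-:3].COC[C:5]#[CH:1]>>C=C[C@@H:2]1[N:7](C)[O:3][CH:1]=[C:5]1COC`, C2-C5 forms and O3-C1 forms, placing the substituted carbon on carbon and giving `C=C[C@H:2]1[C:5](COC)=[CH:1][O:3][N:7]1C`. Each product holds a five-membered ring. In both paths C2-N7 drops to a single bond, and the triple bond between C1 and C5 ends as a double bond.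

Which pairing should be preferred? From the structures one would expect the ether arm to withdraw only weakly through the saturated carbon. The forecaster reasoned that the terminal carbon C1 would carry the larger coefficient of the alkyne acceptor orbital. It argued that the nitrone carbon C2 would reach best to that terminal carbon. It judged that a bond from C2 to C5 would force the two substituent-bearing carbons directly against each other. Joining C2 to C1 and O3 to C5 was thought to put the two substituents at opposite corners of the forming ring. The forecaster expected that the path with the substituted carbon at oxygen would have the lower barrier.

The level is ωB97M-V/def2-TZVP//B3LYP-D3(BJ)/def2-SVP in the gas phase and the energies are given in electronic energy, unless something else is named; a barrier is counted from the separated molecules. Now the barriers. The blind forecast that the substituted carbon at oxygen path would have the lower barrier does not hold: the barrier in electronic energy above the separated molecules at ωB97M-V/def2-TZVP//B3LYP-D3(BJ)/def2-SVP in the gas phase on the substituted carbon at oxygen path, 12.7 kcal/mol, and that on the substituted carbon at carbon path, 13.5 kcal/mol, are about the same.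

What separates the two paths in energy? As for the gap between them, the barrier in electronic energy above the separated molecules at ωB97M-V/def2-TZVP//B3LYP-D3(BJ)/def2-SVP in the gas phase of the substituted carbon at carbon path and that of the substituted carbon at oxygen path lie 0.8 kcal/mol apart, which counts as about the same. The substituted carbon at oxygen path and the substituted carbon at carbon path lie too close to name a winner.

What do the two transition states look like? By bond order is meant the Wiberg bond order in the IAO basis, at B3LYP-D3(BJ)/def2-SVP. Take the path that joins C2 to C1. C2-C1 has made 35% of its change in bond order at the transition state of the substituted carbon at oxygen path, and O3-C5 has made 30% of its change in bond order.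

The other path joins C2 to C5. C2-C5 has made 31% of its change in bond order at the transition state of the substituted carbon at carbon path, and O3-C1 has made 35% of its change in bond order. O3-C1 and C2-C5 are about equally far along at the transition state of the substituted carbon at carbon path.

Where do these saddle points stand on the way from the separate molecules to the ring? The transition state is early in both paths. Now the forming bonds of each path, set beside those of the other. The two paths are about the same in the mean share of their change in bond order that the two forming bonds have made and the synchronicity, all at the transition state.

Now the ring products. The reaction energy in electronic energy between the separate, relaxed molecules of the two sides at ωB97M-V/def2-TZVP//B3LYP-D3(BJ)/def2-SVP in the gas phase on the substituted carbon at oxygen path, -46.9 kcal/mol, and that on the substituted carbon at carbon path, -46.8 kcal/mol, are about the same.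

A last look at the two barriers. The barrier in electronic energy above the separated molecules at B3LYP-D3(BJ)/def2-SVP in the gas phase on the substituted carbon at oxygen path, 9.0 kcal/mol, and that on the substituted carbon at carbon path, 9.6 kcal/mol, are about the same.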